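Three bonds have to be made or broken in `Cl[C:1]#[CH:7].C[B:3](Cl)[Cl:6]>>C[B:3](Cl)/[C:1](Cl)=[CH:7]\[Cl:6]`: C1-B3 and C7-Cl6 form, and B3-Cl6 breaks. As drawn, from left to right, this step is a haloboration of an alkyne, boron and the halogen adding to one side over four centres. The alkyne is chloroethyne, whose two carbons are joined by the triple bond C1-C7; C1 carries a chlorine atom and C7 a hydrogen atom. The other reactant is methylboron dichloride, a neutral, three-coordinate boron centre B3 that bears a methyl group and two chlorine atoms, of which Cl6 is the one that passes to C7. In the product, C1-C7 drops to a double bond. C1 there bears boron and its chlorine atom, C7 bears Cl6 and its hydrogen atom, and B3, with its methyl group and remaining chlorine atom, stands cis to Cl6 across that double bond. Every barrier here is an electronic energy at B3LYP-D3(BJ)/def2-SVP; the structures are the gas-phase ones throughout, and a solvent model is laid on them in single-point calculations; every barrier is taken from the separated molecules. This step's barrier is 18.8 kcal/mol in the gas phase and 16.5 kcal/mol in a conductor-like polarizable continuum model of acetonitrile: a change of -2.3 kcal/mol. Among the steps counted for the class, 56 in all, the shifts centre on a median of -3.3 kcal/mol, with eight of ten inside -5.6 kcal/mol to -1.0 kcal/mol; this step, itself counted, lies within that span. For a further step that belongs to this class, take 3.3 kcal/mol off its barrier in the gas phase to estimate the one in the conductor-like model of acetonitrile; that estimate has a margin of 2.3 kcal/mol, the span's greatest distance from the median; that margin is on the change of medium alone; at 2.3 kcal/mol the margin is over half of the median's 3.3 kcal/mol: the rule says which way the barrier shifts rather than how far. Taking this step as the case, 18.8 kcal/mol less 3.3 kcal/mol is 15.5 kcal/mol; computed in the conductor-like model of acetonitrile, the barrier is 16.5 kcal/mol; the gap, 1.0 kcal/mol, lies inside the margin; with nothing taken off the gap would be 2.3 kcal/mol.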